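A: Start with what the forecaster could see: the structures, the bonds that change, the level, the medium and what was asked. It saw no number of the calculation. The step as drawn is `C[SiH:4](C)[O:3]/[CH:1]=[CH:6]\[C:2](c1ccncc1)=[O:8]>>C[SiH:4](C)[O:8]/[C:2](c1ccncc1)=[CH:6]\[CH:1]=[O:3]`.

B: Name it, then read the drawing for me.

A: The step drawn here, read from left to right, is a 1,5-shift of a silyl group between the two oxygens of a silyl enol ether of a 1,3-dicarbonyl compound.

B: Which atoms carry what?

A: On the left the silicon Si4 sits on O3, and it carries two methyl groups and a hydrogen. The chain runs O3, C1, C6, C2, O8, and C2 carries the pyridine ring. In this step O8-Si4 forms and O3-Si4 breaks. Along the chain, C2-C6 and C1-O3 each rise to a double bond, and O8-C2 and C6-C1 each drop to a single bond. No bond of the pyridine ring changes as drawn.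

B: What did the forecaster build on that?

A: The forecaster reasoned that the silicon could reach O8 while still bound to O3. It expected a cyclic transition state with a pentacoordinate silicon bridging both oxygens.

B: And the look of that transition state?

A: The forecaster judged the step close to thermoneutral. It concluded that the transition state should be nearly symmetric. The two silicon-oxygen bonds should stretch to similar lengths beyond a normal single bond and short of dissociation. The forecaster expected the silicon roughly midway between the oxygens and a central transition state.

B: And the height of the barrier?

A: The forecaster reasoned that the pyridine ring should lower the barrier somewhat. It thought that the two methyl groups and the hydrogen would leave the silicon open to the second oxygen. The forecaster expected a barrier typical of concerted silyl shifts through a cyclic pentacoordinate silicon.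

B: Now the calculation. On what footing do its energies stand?

A: Unless something else is named, an energy here is an electronic energy at ωB97M-V/def2-TZVP on geometries from B3LYP-D3(BJ)/def2-SVP in the gas phase, and a barrier is counted from the reactant at its lowest located minimum.

B: How high is the climb, then, across the methods?

A: With the saddle point and the minima on both sides kept as optimised at B3LYP-D3(BJ)/def2-SVP, the barrier in electronic energy above the reactant at its lowest located minimum in the gas phase comes to 7.8 kcal/mol at B3LYP-D3(BJ)/def2-SVP, 9.3 kcal/mol at M06-2X/def2-TZVP, 6.5 kcal/mol at PBE0-D3(BJ)/def2-SVP, 9.8 kcal/mol at ωB97X-D/6-311+G(d,p) and 7.9 kcal/mol at ωB97M-V/def2-TZVP. The blind forecast of 16.0 kcal/mol for the barrier in electronic energy above the reactant at its lowest located minimum at ωB97M-V/def2-TZVP//B3LYP-D3(BJ)/def2-SVP in the gas phase lies 8.1 kcal/mol over the calculated value.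

B: What does a continuum medium do to that?

A: Going from the gas phase to the SMD (solvation model based on density) continuum model of toluene at B3LYP-D3(BJ)/def2-SVP, in electronic energy, moves the barrier, counted from the reactant at its lowest located minimum, by 0.3 kcal/mol, which counts as about the same. For the polar case, going from the gas phase to the SMD (solvation model based on density) continuum model of acetonitrile at B3LYP-D3(BJ)/def2-SVP, in electronic energy, moves the barrier, counted from the reactant at its lowest located minimum, by 0.7 kcal/mol, which counts as about the same.

B: And the two sides of the step?

A: For the whole step the calculation has a 0.7 kcal/mol reaction energy in electronic energy between the separate, relaxed molecules of the two sides at ωB97M-V/def2-TZVP//B3LYP-D3(BJ)/def2-SVP in the gas phase.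

B: What about the saddle point itself?

A: The calculation locates one with a single imaginary frequency of 135i cm-1. Take the forming bond. The relaxed end of the path has O8-Si4 at 1.72 Å at the product end of the path. The optimised saddle point has O8-Si4 at 1.94 Å at the transition state. The forecast of 1.97 Å for O8-Si4 is 0.03 Å longer than the calculated value and counts as a hit.

B: And the breaking bond?

A: The path opens with O3-Si4 at 1.73 Å at the reactant end of the path. The saddle point has O3-Si4 at 1.92 Å at the transition state. The forecast of 1.95 Å for O3-Si4 is 0.03 Å longer than the calculated value and counts as a hit.

B: How far have the bonds come there?

A: Charges are IAO charges and bond orders are Wiberg bond orders in the IAO basis, at B3LYP-D3(BJ)/def2-SVP. The two silicon-oxygen bonds stand with a bond order of 0.44 for O8-Si4 at the transition state and a bond order of 0.45 for O3-Si4. In the chain the computed structure has a bond order of 1.32 for C2-C6 and a bond order of 1.43 for C1-O3. Beside these stand a bond order of 1.40 for O8-C2 and a bond order of 1.40 for C6-C1.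

B: As progress along the path?

A: O8-Si4 has made 61% of its change in bond order, and O3-Si4 has made 37% of its change in bond order. On average the two forming and breaking bonds stand at 49% of their change in bond order. The calculation assigns a synchronicity of 0.75 at the transition state.

B: And the motion across the saddle point?

A: Of the stretching of the two forming and breaking bonds in the imaginary mode, O8-Si4 makes up 49%.

B: So where on the path does the transition state stand?

A: The blind forecast that the transition state would be central holds: this is a central transition state.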